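The vinyl member: `C=C[C:1]#[N+:7][O-:6].C/[CH:8]=[N:5]/c1ccc(F)cc1>>C=C[C:1]1=[N:7][O:6][C@H:8](C)[N:5]1c1ccc(F)cc1`

The trifluoromethyl member: `FC(F)(F)[C:1]#[N+:7][O-:6].C/[CH:8]=[N:5]/c1ccc(F)cc1>>C[C@H:8]1[O:6][N:7]=[C:1](C(F)(F)F)[N:5]1c1ccc(F)cc1`

As drawn, from left to right, either reaction is a 1,3-dipolar cycloaddition of a nitrile oxide to an imine.

The single change between the two structures is the group on C1: a vinyl group in the vinyl member, a trifluoromethyl group in the trifluoromethyl member. C1 is the carbon of the nitrile oxide, triply bonded to N7, and N7 carries O6; the drawing puts a positive formal charge on N7 and a negative one on O6. The imine is the same molecule in both members: N5 is doubly bonded to C8, C8 bears a methyl group and a hydrogen, and N5 bears a phenyl ring with fluorine in the para position. Two bonds form in both reactions, C1-N5 and O6-C8, and the drawing shows no bond breaking. C1-N7 drops to a double bond, and N5-C8 drops to a single bond. The changed group sits directly on C1, an atom that gains a bond, and takes part in neither new bond itself. The products are neutral five-membered rings, read round as C1, N7, O6, C8, N5, with both formal charges gone. Each ring carries the changed group on C1, the methyl group on C8, a stereocentre with the configuration as drawn, and the fluorinated phenyl ring on N5.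

Every barrier below is computed at B3LYP-D3(BJ)/def2-SVP in the gas phase; both members' barriers are counted from the separated molecules; both kinds of energy are computed on one set of geometries, optimised at B3LYP-D3(BJ)/def2-SVP, with the harmonic frequencies from there; a gap is called only where it is larger than 1.0 kcal/mol; the free energies are for 298.15 K, each molecule taken as an ideal gas at 1 atm; two freely moving molecules have become one body at the saddle point, which trades translation and rotation for vibration, and the free energy counts this trade where the electronic energy does not. The vinyl member comes to a barrier of 3.8 kcal/mol in electronic energy, the trifluoromethyl member to one of 2.2 kcal/mol; the gap is 1.6 kcal/mol, and the lower barrier is the trifluoromethyl member's. In free energy one finds a barrier of 18.0 kcal/mol for the vinyl member and of 16.7 kcal/mol for the trifluoromethyl member: the trifluoromethyl member has the lower barrier, by 1.3 kcal/mol. With the change of the kind of energy the vinyl member's barrier moves by +14.2 kcal/mol and the trifluoromethyl member's by +14.5 kcal/mol; the trifluoromethyl member's barrier less the vinyl member's makes a gap of -1.6 kcal/mol before the change and of -1.3 kcal/mol after, a move of 0.3 kcal/mol. Among 70 counted pairs that 61 reactions of the class form, a single barrier moves by a median of 13.1 kcal/mol, the gap of a pair by a median of 0.8 kcal/mol, signs left aside; eight of ten gaps stay within 1.5 kcal/mol; of the 59 pairs whose gap is called in electronic energy, the order in free energy is the same in 46, the reverse in none and too close to call in 13; the count takes in this pair too. When a further pair of the class is taken up, carry the gap over from electronic energy to free energy unchanged and allow 1.5 kcal/mol, which covers eight cases of ten; a single barrier is another matter: its median move, 13.1 kcal/mol, is at least twice the gap's, 0.8 kcal/mol; none of these numbers says how accurate the harmonic treatment is. Worked on this pair: a move of 0.3 kcal/mol, within the allowance of 1.5 kcal/mol; the pair's order holds: the trifluoromethyl member has the lower barrier in electronic energy and in free energy.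

How often such an estimate holds was counted on some computed cases of the class; for further cases it may hold less often.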